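Take the methoxycarbonyl member, `COC(=O)[C:5]1=[CH:9][CH:1]=[CH:4]C1.c1coc(C[CH:3]=[O:8])n1>>COC(=O)[C@@:5]12C[C@@H:4]([CH:1]=[CH:9]1)[C@@H:3](Cc1ncco1)[O:8]2`, and set the methoxy member beside it, `CO[C:5]1=[CH:9][CH:1]=[CH:4]C1.c1coc(C[CH:3]=[O:8])n1>>CO[C@:5]12C[C@H:4]([CH:1]=[CH:9]1)[C@H:3](Cc1ncco1)[O:8]2`. The two drawings differ in one place. The methoxycarbonyl member carries an ester group on C5 of its five-membered ring, and the methoxy member carries a methoxy group on that same atom. How high is the barrier for each member, and which other quantity changes along with it?

What happens in both drawings? The ring compound meets the aldehyde `[O:8]=[CH:3]Cc1ncco1`, whose C3 is joined through a methylene group to an oxazole ring. C4-C3 forms, and C5-O8 forms. The atoms C5, C9, C1, C4, C3 and O8 make up a ring of six atoms at the transition state. As drawn, C1-C9 rises to a double bond, while C9-C5, C4-C1 and C3-O8 each drop to a single bond. The product is bicyclic: C5 and C4 end up linked by three bridges, namely the methylene carbon of the old ring, C9 with C1, and O8 with C3. The oxazole ring and the methylene group beside it take no part in the drawn changes.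

Which other members belong here, and where do they differ? The other two ring compounds are the chloro one, `Cl[C:5]1=[CH:9][CH:1]=[CH:4]C1`, and the ethyl one, `CC[C:5]1=[CH:9][CH:1]=[CH:4]C1`. The aldehyde stays the same throughout, and so do the two atoms of the ring that take up a new bond. The group that varies stands on C5, directly on a reacting atom: the one that takes up O8. C4, the other reacting atom of the ring, carries hydrogen in all four members.

How do the members group as drawn? The ring at the transition state has six atoms in each of them, and the bonds that form are the same, which leaves the atom joined to C5. The methoxycarbonyl and ethyl members put a carbon there, a carbonyl carbon in the one and a methylene carbon in the other. The methoxy member puts an oxygen there, and the chloro member a chlorine. In the product, C5 is bound to its group, to the methylene carbon, to C9 and to O8 in every member.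

How high are the barriers? Unless something else is named, an energy here is an electronic energy at ωB97M-V/def2-TZVP on geometries from B3LYP-D3(BJ)/def2-SVP in the gas phase and a barrier is counted from the separated molecules. In rising order of the barrier in electronic energy above the separated molecules at ωB97M-V/def2-TZVP//B3LYP-D3(BJ)/def2-SVP in the gas phase: the methoxy member, 10.0 kcal/mol; the ethyl member, 13.6 kcal/mol; the chloro member, 16.2 kcal/mol; the methoxycarbonyl member, 20.6 kcal/mol. Those four heights span a range of 10.6 kcal/mol between the lowest and the highest value of the barrier in electronic energy above the separated molecules at ωB97M-V/def2-TZVP//B3LYP-D3(BJ)/def2-SVP in the gas phase in the series.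

What of the geometry at the saddle point? Start with the new bond at the ring atom that bears hydrogen. The optimised structures show a C4-C3 distance of 1.87 Å at the transition state of the methoxycarbonyl member and a C4-C3 distance of 1.91 Å at the transition state of the chloro member. Beside them stand a C4-C3 distance of 1.94 Å at the transition state of the ethyl member and a C4-C3 distance of 1.90 Å at the transition state of the methoxy member. Does the barrier go along with this distance?

Among the four members, in two of the three pairs that differ in both, the lower barrier in electronic energy above the separated molecules at ωB97M-V/def2-TZVP//B3LYP-D3(BJ)/def2-SVP in the gas phase goes with the longer C4-C3 distance at the transition state, in the other one with the shorter: the two do not go one way together; in three further pairs the barrier differs though that distance does not.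

Now the other new bond, C5-O8, which reaches the atom bearing the group. In rising order of the length of C5-O8 at the transition state: the methoxycarbonyl member, 2.12 Å, and the ethyl member, 2.13 Å, and the chloro member, 2.14 Å, about the same; the methoxy member, 2.23 Å.

How far have the two new bonds come in terms of bond order? Bond orders are Wiberg bond orders in the IAO basis, at B3LYP-D3(BJ)/def2-SVP. The two forming bonds have made 47% of their change in bond order on average at the transition state of the methoxycarbonyl member, and the two forming bonds have made 44% of their change in bond order on average at the transition state of the chloro member. The two forming bonds have made 43% of their change in bond order on average at the transition state of the ethyl member, and the two forming bonds have made 40% of their change in bond order on average at the transition state of the methoxy member. The transition state is central in all four members.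

Which of the two new bonds has come further in each member? At the transition state of the methoxycarbonyl member, C4-C3 is further along than C5-O8, and C4-C3 is further along than C5-O8 at the transition state of the chloro member. In the remaining pair, at the transition state of the ethyl member, C4-C3 is further along than C5-O8, and C4-C3 is further along than C5-O8 at the transition state of the methoxy member.

How evenly do the two bonds change? In rising order of the synchronicity at the transition state: the methoxy member, 0.60; the chloro member, 0.71, and the methoxycarbonyl member, 0.72, and the ethyl member, 0.74, about the same.

Now the whole step, from the separate molecules to the bicyclic product. For the ester-bearing ring the calculation has a reaction energy for the methoxycarbonyl member of -9.7 kcal/mol in electronic energy between the separate, relaxed molecules of the two sides at ωB97M-V/def2-TZVP//B3LYP-D3(BJ)/def2-SVP in the gas phase. The chlorine-bearing ring comes with a reaction energy for the chloro member of -15.7 kcal/mol in electronic energy between the separate, relaxed molecules of the two sides at ωB97M-V/def2-TZVP//B3LYP-D3(BJ)/def2-SVP in the gas phase. Next stands a reaction energy for the ethyl member of -16.7 kcal/mol in electronic energy between the separate, relaxed molecules of the two sides at ωB97M-V/def2-TZVP//B3LYP-D3(BJ)/def2-SVP in the gas phase. The ring with oxygen on C5 comes with a reaction energy for the methoxy member of -17.0 kcal/mol in electronic energy between the separate, relaxed molecules of the two sides at ωB97M-V/def2-TZVP//B3LYP-D3(BJ)/def2-SVP in the gas phase. Does the reaction energy go along with the barrier here?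

Among the four members, in every pair that differs in both, the lower barrier in electronic energy above the separated molecules at ωB97M-V/def2-TZVP//B3LYP-D3(BJ)/def2-SVP in the gas phase goes with the lower reaction energy between the separate, relaxed molecules of the two sides; in two further pairs the barrier differs though the reaction energy does not.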